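Look at what you have on the board: `C(C[C@H](C#CC#C[C@H](O)[CH:7]=[CH2:3])O)O.C1CC([C:2]#[N+:1][O-:6])CCC1>>[C:2]1(C2CCCCC2)[CH2:3][C@@H:7]([O:6][N:1]=1)[C@@H](O)C#CC#C[C@@H](CCO)O`. Begin with the neighbours of the reacting atoms. In the substrate, C3 is the terminal methylene carbon of the vinyl group, and it carries two hydrogens. C7 is the inner vinyl carbon. It is joined to a carbon that bears a hydroxyl group, and that carbon opens onto two carbon-carbon triple bonds in a row. Beyond them lie a second hydroxyl-bearing carbon and a two-carbon chain with a third hydroxyl group. And the cyclohexyl nitrile oxide? C2 carries the cyclohexyl ring and is triply bonded to N1. N1 bears a formal positive charge, and its neighbour O6 bears a formal negative one.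

What has to change? Set the two sides next to each other. In the product, C3 is bonded to C2 and C7 is bonded to O6: those are the two bonds that form. C3-C7 becomes a single bond. C2-N1 is drawn triple in the reactant and double in the product. The product holds a five-membered ring with one nitrogen and one oxygen in it, and the side chain with its two triple bonds stands unchanged in the drawing. As drawn, the step is a cycloaddition of a nitrile oxide to a terminal alkene. The energies and coordinates were obtained with a neural network potential named OrbMol v2. The potential stands in for ωB97M-V/def2-TZVPD. Energies and geometries both include a correction from a small network taught on related steps at the potential's target DFT level.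

So what do you ask of the transition state? How long are the two new bonds there, and is one of them shorter than the other? The saddle point shows lengths of 2.17 Å for C3-C2 and 2.23 Å for C7-O6. Beside these sit C3-C2 measuring 1.51 Å at the product end and C7-O6 measuring 1.44 Å at the end of the path.

One note on what comes next: GFN2-xTB provided charges and Wiberg bond orders. You find C3-C2 with a bond order of 0.29 at the saddle point and C7-O6 with a bond order of 0.21. Alongside them stand C3-C7 with a bond order of 1.67, C2-N1 with a bond order of 2.11 and N1-O6 with a bond order of 1.33.

Which partner gives electrons? The substrate has given up electron density at the saddle point, and the cyclohexyl nitrile oxide has taken up electron density at the transition state.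

Now the energies: how high does the barrier lie, and where does the step end? Numbers mean gas-phase electronic energy, measured from the complex of both partners. For this step the computation gives an 18.3 kcal/mol barrier. On the far side of the saddle point, the calculation places a -41.3 kcal/mol reaction energy, between the path's two minima. The barrier starts from one arrangement and conformer of the partners, and a lower one may exist. The drawing leaves out a hydrogen bond from a hydroxyl hydrogen of the substrate to O6, present at the start and at the saddle point.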